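First, what sits on the reacting atoms in `C[C@H:4]1[CH:1]=[CH:8][C@@H:5]1C>>C/[CH:4]=[CH:1]/[CH:8]=[CH:5]/C`: C4 and C5 each carry one methyl group and one hydrogen, while C1 and C8 each carry one hydrogen and no other substituent. As drawn, from left to right, this step is an electrocyclic ring opening of a cyclobutene.

Notes on the reactant, `C[C@H:4]1[CH:1]=[CH:8][C@@H:5]1C`. Four carbons make up the ring, in the order C4, C1, C8, C5, and C5 is bonded back to C4. The only double bond in the molecule is C1-C8. C4 and C5 are both stereocentres, and the drawing fixes the configuration at each. The molecule is a neutral hydrocarbon, with no heteroatom and no formal charge anywhere. C4 and C5 have the same substituents, as do C1 and C8, and the two sides of the ring are constitutionally alike.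

Nothing enters or leaves in this step: one molecule goes in, one isomer comes out, and all six carbons stay in the same skeleton apart from the ring bond that is lost.

Now the bond changes, all of them among the four ring carbons. C4-C5 breaks, and it is the one bond that breaks; no new bond forms between separate atoms. C4-C1 rises to a double bond. C8-C5 rises to a double bond as well. C1-C8 drops to a single bond. The methyl groups and every carbon-hydrogen bond stay untouched.

The product, `C/[CH:4]=[CH:1]/[CH:8]=[CH:5]/C`, has no ring: it is an open chain of six carbons with new double bonds at C4-C1 and C8-C5, each drawn trans. Each of C4 and C5 now bears its methyl group and its hydrogen as a doubly bonded carbon.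

On geometries from B3LYP-D3(BJ)/def2-SVP throughout: electronic energies in the gas phase, with barriers from the reactant at its lowest located minimum. The barrier of this step: 31.3 kcal/mol at B3LYP-D3(BJ)/def2-SVP; 34.3 kcal/mol at ωB97M-V/def2-TZVP; the move, +3.0 kcal/mol. That move has a median of +3.4 kcal/mol in its class (208 steps computed alike) and runs from +1.7 kcal/mol to +4.7 kcal/mol in eight of ten: this step lies inside that span. A next step of this class computed alike: its barrier at B3LYP-D3(BJ)/def2-SVP plus the class's median, give or take 1.7 kcal/mol, is what to expect at ωB97M-V/def2-TZVP: it held in eight of ten or more of these steps. On this step itself 31.3 kcal/mol with the median added gives 34.7 kcal/mol, 0.4 kcal/mol from the 34.3 kcal/mol at ωB97M-V/def2-TZVP: within that allowance.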